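`F[C:3]([CH:1]=[CH2:9])=[CH2:2].O=C(C(F)(F)F)[CH:6]=[CH2:5]`

Bond bookkeeping to start: C9-C6 forms and C2-C5 forms. Those are the two new bonds. Inside the diene, C9-C1 drops to a single bond, C3-C2 drops to a single bond, and C1-C3 rises to a double bond. In the other molecule, C6-C5 drops to a single bond.

The diene is `F[C:3]([CH:1]=[CH2:9])=[CH2:2]`, with the fluorine on C3. Its partner is `O=C(C(F)(F)F)[CH:6]=[CH2:5]`, where C6 carries the trifluoroacetyl group and C5 is the free methylene end. The product `O=C(C(F)(F)F)[C@H:6]1[CH2:9][CH:1]=[C:3](F)[CH2:2][CH2:5]1` is a cyclohexene as drawn, with the acyl group on C6 and the fluorine still on C3.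

At the saddle point the reacting atoms form a ring of six atoms; the arrangement is endo and the diene is s-cis. The saddle point and the minima on both sides were optimised at B3LYP-D3(BJ)/def2-SVP, and the other levels are single points on those structures.

Questions for myself. How high is the barrier at the geometry's own level? What do the other two levels give for the same saddle point? By how much does each differ from the geometry's own level, and in which direction?

Convention for what comes next: the level is B3LYP-D3(BJ)/def2-SVP in the gas phase and the energies are given in electronic energy, unless something else is named; a barrier is counted from the separated molecules.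

For the barriers, the barrier in electronic energy above the separated molecules in the gas phase, always with the saddle point and the minima on both sides as optimised at B3LYP-D3(BJ)/def2-SVP, comes to 5.6 kcal/mol at B3LYP-D3(BJ)/def2-SVP, 10.4 kcal/mol at M06-2X/6-311+G(d,p) and 12.0 kcal/mol at M06-2X/def2-TZVP.

Reaction energies get their own paragraph. The geometry's own level yields a reaction energy in electronic energy between the separate, relaxed molecules of the two sides at B3LYP-D3(BJ)/def2-SVP in the gas phase that comes to -46.4 kcal/mol. The single points with the Pople-type basis set come out with a reaction energy in electronic energy between the separate, relaxed molecules of the two sides at M06-2X/6-311+G(d,p)//B3LYP-D3(BJ)/def2-SVP in the gas phase that comes to -47.4 kcal/mol. The remaining level has a reaction energy in electronic energy between the separate, relaxed molecules of the two sides at M06-2X/def2-TZVP//B3LYP-D3(BJ)/def2-SVP in the gas phase that comes to -45.4 kcal/mol.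

Now the shifts in the barrier, same order of levels. Set against B3LYP-D3(BJ)/def2-SVP, M06-2X/6-311+G(d,p)//B3LYP-D3(BJ)/def2-SVP raises the barrier, counted from the separated molecules, by 4.8 kcal/mol, both in electronic energy in the gas phase. Set against B3LYP-D3(BJ)/def2-SVP, M06-2X/def2-TZVP//B3LYP-D3(BJ)/def2-SVP raises the barrier, counted from the separated molecules, by 6.4 kcal/mol, both in electronic energy in the gas phase.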